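The question: starting from `C/[C:3]([N:2]=[N+:4]=[N-:5])=[N:1]\C1CCCC1>>C[c:3]1[n:2][n:4][n:5][n:1]1C1CCCC1`, which bonds change, how high is the barrier, and where on the path does the transition state lie?

Answer. One bond has to be made, N1-N5, and the drawn structures call for no bond to be broken. Reading the left side, C3 carries the methyl group and is joined to two nitrogens, by a double bond to N1 and by a single bond to N2. N1 carries the cyclopentyl ring. N2 opens the azide chain N2, N4, N5, in which N4 bears the formal positive charge and N5, the terminal atom, the formal negative charge. So the new bond joins the end of that chain to the nitrogen of the carbon-nitrogen double bond. Reading the right side, the product as drawn has a five-membered ring of one carbon and four nitrogen atoms, with the methyl group on the carbon and the cyclopentyl ring on a nitrogen next to it. The methyl group and the cyclopentyl ring stand outside the bonds that change. As drawn, from left to right, this step is an azide-tetrazole ring closure.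

For what comes next, bond orders are Wiberg bond orders in the IAO basis and charges are IAO charges. On that count C3-N2 gains bond order, and N1-C3 and N4-N5 each lose bond order along the step. Four bonds are thus to be followed.

What is open can be put in four questions. How high is the barrier from the reactant end? In how many stages does the path run? Where does the transition state lie on the stretch in which the bonds change? And how far has the new bond come at points along that stretch?

For the heights that come now, energies are given in electronic energy at B3LYP-D3(BJ)/def2-SVP in the gas phase, unless something else is named, and a barrier is counted from the minimum at the reactant end of the path. Start with the height of the pass. The climb comes out as a 12.8 kcal/mol barrier in electronic energy above the minimum at the reactant end of the path at B3LYP-D3(BJ)/def2-SVP in the gas phase. Beside it stands a 13.4 kcal/mol barrier in electronic energy above the minimum at the reactant end of the path at ωB97M-V/def2-TZVP//B3LYP-D3(BJ)/def2-SVP in the gas phase.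

Next comes the shape of the path. The path runs in one stage.

Now the place of the transition state on the stretch. The transition state comes at 32% of the stretch of the path in which the bonds change. Judged by how far the bond changes have come, the transition state is early. N1 and N5, the two ends of the bond being made, are the atoms to look at there. In the calculation, 32% into the stretch of the path in which the bonds change, the electronic energy at B3LYP-D3(BJ)/def2-SVP in the gas phase stands at 12.8 kcal/mol above the minimum at the reactant end of the path; N1-N5 is 2.19 Å long (bond order 0.32).

Further along the stretch, the same pair of atoms stays the thing to watch. 50% into that stretch the energy stands at 11.2 kcal/mol; N1-N5 is 1.98 Å long (bond order 0.53).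

How far along the stretch is the new bond halfway through its change? N1-N5 is half changed at 58% of the stretch of the path in which the bonds change.

The next place to look lies near the close of the stretch. N1-N5 is again the bond to read. 95% into the stretch of the path in which the bonds change, the electronic energy at B3LYP-D3(BJ)/def2-SVP in the gas phase stands at 9.5 kcal/mol below the minimum at the reactant end of the path; N1-N5 is 1.46 Å long (bond order 1.10).

The point at 95% of that stretch is not the path's end: its energy stands 8.1 kcal/mol above the minimum at the product end of the path. For the step as drawn, the calculation finds a -17.6 kcal/mol reaction energy in electronic energy between the minima at the two ends of the path at B3LYP-D3(BJ)/def2-SVP in the gas phase.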